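For the rearrangement `C[CH2:4][O:6]/[C:2](N)=[N:9]/N>>C[CH2:4][N:9](N)[C:2](N)=[O:6]`, how high is the barrier, and what are the lengths of the forming and the breaking bond at the transition state? The answer is wanted in the following convention. Bond orders (Wiberg, IAO basis) and IAO charges are ours, at B3LYP-D3(BJ)/def2-SVP on the geometries of the RGD1 data set. The saddle point and the energies are that set's own: electronic energies at B3LYP-D3/TZVP in the gas phase, each side as the set optimised it. The set assigned the saddle point to this reaction with a trained classifier, and it reports no path followed from it at a DFT level.

The solution begins with the drawn structures. In the reactant the ethyl group is bonded through its methylene carbon C4 to O6, and O6 is bonded to C2. C2 also carries an amino group and a double bond to N9, which bears a further amino group. In the product C4 is bonded to N9, and O6 is the oxygen of a carbonyl group on C2. Two bonds to C4 therefore change: C4-N9 forms and C4-O6 breaks. Within the frame, C2-O6 rises to a double bond and C2-N9 drops to a single bond. The atoms C4, O6, C2 and N9 are the reacting atoms, and at the transition state they form a ring of four atoms.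

Where does the migrating carbon stand between its two partners? The optimised saddle point has lengths of 2.25 Å for C4-N9 and 2.14 Å for C4-O6 at the transition state. How strongly is C4 bound to each partner there? The bond-order analysis assigns a C4-N9 bond order of 0.36 and a C4-O6 bond order of 0.35. Which of the two has made the greater share of its change? On this point, at the transition state, C4-O6 is further along than C4-N9: C4-O6 stands at 62% of its change in bond order at the transition state, and C4-N9 stands at 36% of its change in bond order. What has become of the two bonds of the frame? They show a C2-O6 bond order of 1.34 and a C2-N9 bond order of 1.39.

How high is the climb to this four-membered arrangement? The calculation gives a barrier of 46.1 kcal/mol above the reactant. How do the two sides compare in energy? The step has a -21.1 kcal/mol reaction energy. The way back carries a reverse barrier of 67.2 kcal/mol above the product.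

Answer: a barrier of 46.1 kcal/mol above the reactant at B3LYP-D3/TZVP; C4-N9 at 2.25 Å and C4-O6 at 2.14 Å at the transition state.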